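What do the drawn structures say before any energy is asked for? In the reactant `C[CH:7](C)[O:8]/[CH:1]=[N:9]\[NH:3]N` the carbon C7 carries two methyl groups and one hydrogen and is bonded to the oxygen O8. O8 is bonded to C1, a carbon with one hydrogen, and C1 is doubly bonded to N9. N9 is bonded to N3, which carries one hydrogen and an amino group. In the product `C[CH:7](C)[N@@H+:3](N)/[N:9]=[CH:1]\[O-:8]` the chain from O8 through C1 and N9 to N3 is still there, but C7 with its two methyl groups now sits on N3. The bond C7-O8 breaks and the bond C7-N3 forms. As drawn, N3 then bears a positive formal charge and O8 a negative formal charge.

So the isopropyl group is handed from one end of a four-atom chain to the other end, within one molecule. What has to be known next? How high does the saddle point of this step lie above the reactant minimum? What does the step give back once the product minimum is reached? And how does each answer read when other levels are applied as single points to structures that were optimised only once?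

A convention is needed before any of these can be taken up: the level is B3LYP-D3(BJ)/def2-SVP in the gas phase and the energies are given in electronic energy, unless something else is named; a barrier is counted from the minimum at the reactant end of the path.

The height of the saddle point comes before the rest. In the calculation, the barrier in electronic energy above the minimum at the reactant end of the path in the gas phase, always with the saddle point and the minima on both sides as optimised at B3LYP-D3(BJ)/def2-SVP, comes to 40.4 kcal/mol at B3LYP-D3(BJ)/def2-SVP, 42.5 kcal/mol at B3LYP/def2-SVP and 50.0 kcal/mol at M06-2X/def2-TZVP.

Now the two ends of the path. At the level of the geometries the computed result is a -6.8 kcal/mol reaction energy in electronic energy between the minima at the two ends of the path at B3LYP-D3(BJ)/def2-SVP in the gas phase. The single points of the next level lead to a -4.3 kcal/mol reaction energy in electronic energy between the minima at the two ends of the path at B3LYP/def2-SVP//B3LYP-D3(BJ)/def2-SVP in the gas phase. The remaining level has a -5.5 kcal/mol reaction energy in electronic energy between the minima at the two ends of the path at M06-2X/def2-TZVP//B3LYP-D3(BJ)/def2-SVP in the gas phase.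

What remains is the distance of each single-point barrier from the barrier at the geometries' own level. For this saddle point, set against B3LYP-D3(BJ)/def2-SVP, B3LYP/def2-SVP//B3LYP-D3(BJ)/def2-SVP raises the barrier, counted from the minimum at the reactant end of the path, by 2.0 kcal/mol, both in electronic energy in the gas phase. Likewise, set against B3LYP-D3(BJ)/def2-SVP, M06-2X/def2-TZVP//B3LYP-D3(BJ)/def2-SVP raises the barrier, counted from the minimum at the reactant end of the path, by 9.6 kcal/mol, both in electronic energy in the gas phase.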